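`O=c1o[cH:1][cH:2][cH:9][c:4]1F.C[C:8]#[C:6]c1ccccc1>>C[C:8]1=[C:6](c2ccccc2)[C@@H:1]2OC(=O)[C@@:4]1(F)[CH:9]=[CH:2]2`

`O=c1o[cH:1][cH:2][cH:9][c:4]1F.CS[C:6]#[C:8]C>>CS[C:6]1=[C:8](C)[C@:4]2(F)C(=O)O[C@H:1]1[CH:2]=[CH:9]2`

Read from left to right, both reactions drawn here are of one class: each is a Diels-Alder reaction of a 2-pyrone with an alkyne.

The single change between the two structures is the group on alkyne carbon C6: the phenyl member carries a phenyl ring there, and the methylthio member carries a methylthio group, bonded through sulfur. Everything else is shared. The diene in both is one pyrone, a six-membered ring holding one oxygen and a carbonyl group, with a fluorine on C4, the carbon beside the carbonyl. C1 is the ring carbon bonded to the ring oxygen, and C2 and C9 stand between C1 and C4. The partner in both is an alkyne with a methyl group on its other carbon, C8.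

Two bonds form: C4-C8 and C1-C6. No bond breaks as drawn. C6 is one of the atoms that takes a new bond, and the changed group sits directly on it. Around the pyrone ring, C2-C1 drops to a single bond, C4-C9 drops to a single bond, and C9-C2 rises to a double bond. C8-C6, a triple bond in the alkyne, is a double bond in the product. Each product is a bridged lactone with C1 and C4 as bridgeheads, linked by the ring oxygen and the carbonyl carbon, by C2 and C9, and by C6 and C8.

No lower barrier is named where the two lie within 1.0 kcal/mol; a barrier means, for both members, the height above the separated molecules; both levels are asked on one set of geometries, optimised at B3LYP-D3(BJ)/def2-SVP; the barriers are told in electronic energy, in the gas phase. For the phenyl member the barrier at M06-2X/def2-TZVP is 22.6 kcal/mol, for the methylthio member it is 20.0 kcal/mol; the methylthio member's is the lower by 2.6 kcal/mol. At ωB97M-V/def2-TZVP the barrier is 21.5 kcal/mol for the phenyl member and 19.3 kcal/mol for the methylthio member; the gap is 2.2 kcal/mol, and the lower barrier is the methylthio member's. The change from M06-2X/def2-TZVP to ωB97M-V/def2-TZVP moves the phenyl member's barrier by -1.1 kcal/mol and the methylthio member's by -0.7 kcal/mol; the gap, the methylthio member's barrier less the phenyl member's, goes from -2.6 kcal/mol to -2.2 kcal/mol: a move of 0.4 kcal/mol. With 533 pairs of 315 reactions of this class counted, a single barrier moves by a median of 0.5 kcal/mol, the gap of a pair by a median of 0.3 kcal/mol, signs left aside; eight of ten gaps keep within 0.6 kcal/mol; among the 319 pairs with a called gap at M06-2X/def2-TZVP the order is the same at ωB97M-V/def2-TZVP for 273, the other way round for none and too close to call for 46; this pair is among those counted. For a further pair of this class, the gap at M06-2X/def2-TZVP carries over to ωB97M-V/def2-TZVP as it is, within 0.6 kcal/mol in eight cases of ten; the barriers themselves move somewhat further: 0.5 kcal/mol in the median against 0.3 kcal/mol, less than twice as far; what is counted is how the change of level carries through a pair, not the error of either level. This pair's gap moves by 0.4 kcal/mol, within the 0.6 kcal/mol that eight of ten keep; the order of the two holds, with the methylthio member the lower at M06-2X/def2-TZVP as at ωB97M-V/def2-TZVP.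

How often such an estimate holds was counted on some computed cases of the class; for further cases it may hold less often.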